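An aldehyde carbon is a reacting atom in each of the two molecules drawn: `C[CH:5]=O.C=[C:9](C)[CH:2]=O>>C=[C:9](C)[C:5](C)=O.O=[CH2:2]`. This step is classed by the bonds that change in it: a carbon-carbon bond forms, a carbon-hydrogen bond forms, a carbon-carbon bond breaks and a carbon-hydrogen bond breaks; the other members are steps that start from two molecules, taken from a public data set and computed anew, that share this pattern. The sorting looks at the changing bonds and at which of them share an atom, at nothing beyond in the molecules; the members hold up to 10 non-hydrogen atoms. One reactant, `C[CH:5]=O`, is acetaldehyde: its carbonyl carbon C5 bears a methyl group, the oxygen and the hydrogen H5. The other, `C=[C:9](C)[CH:2]=O`, is methacrolein: its aldehyde carbon C2 bears the oxygen and one hydrogen and is bonded to C9, and C9 carries a methyl group and a double bond to a methylene end. C5-H5 breaks and C9-C2 breaks, while C2-H5 forms and C9-C5 forms. The reacting atoms C5, H5, C2 and C9 make up a ring of four atoms at the saddle point. C9 is an alkene carbon, and each of the two carbon-carbon bonds at stake joins it to a carbonyl carbon: C2 in the reactant, C5 in the product. The new C9-C5 bond gives `C=[C:9](C)[C:5](C)=O`, a ketone in which C5 bears its methyl group and oxygen and is now bonded to C9. The new C2-H5 bond gives `[CH2:2]=O`, formaldehyde, in which C2 bears the oxygen and two hydrogens. The two barriers told here count from the separated molecules; in this class two molecules meet at the saddle point; all at B3LYP-D3(BJ)/def2-SVP in the gas phase, the geometries and harmonic frequencies too. The zero-point energy is the vibrational energy left at absolute zero; the saddle point's share less the starting point's is added to the electronic barrier. With zero-point energy the barrier of this step reads 67.6 kcal/mol, in electronic energy 68.2 kcal/mol: they differ by the correction, -0.6 kcal/mol. 85 steps of the class are counted: their median correction is -1.5 kcal/mol, and four of five run from -2.5 kcal/mol to -0.6 kcal/mol; this step's correction lies at the upper end of that range. The rule to carry over: electronic barrier less 1.5 kcal/mol gives the barrier with zero-point energy, within 1.0 kcal/mol for at least four in five counted steps. Checked on this step itself: 66.7 kcal/mol from the rule, 67.6 kcal/mol from the calculation, a distance of 0.9 kcal/mol, inside the margin. This step's electronic barrier is better taken from ωB97M-V/def2-TZVP, which on the same geometries gives 75.6 kcal/mol.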